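A: Start with the groups as drawn in `CO[C:8]([CH2:4][C@H:3](C)[CH:7]=[CH2:1])=[CH2:6]>>CO[C:8](=[CH2:4])[CH2:6][CH2:1]/[CH:7]=[CH:3]/C`. C8 carries a methoxy group and C3 carries a methyl group. C4 is a methylene between them, bonded to both. C6 is the methylene end of the double bond at C8, and C1 is the methylene end of the double bond at C7.

B: Which bonds must change?

A: C1-C6 forms and C3-C4 breaks. C8-C6 drops to a single bond, C1-C7 drops to a single bond, C4-C8 rises to a double bond and C7-C3 rises to a double bond. As drawn, from left to right, this step is a Cope rearrangement. The transition state in the calculation is a boat: its ring of six reacting atoms lies roughly as in the boat form of cyclohexane.

B: What would one expect from the structures alone?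

A: The forecaster reasoned that six atoms in one cyclic array should react in a single concerted stage with no intermediate. It argued that a boat should cost more than a chair because of eclipsing along the two partial bonds and repulsion between the two allyl-like halves. It reasoned that the methoxy group on C8 should lower the barrier by stabilizing developing charge or radical character there. It reasoned that the methyl group on C3 should lower the barrier by stabilizing the allylic fragment that would form as C3-C4 loosened.

B: And the sequence of the bonds?

A: The forecaster expected C3-C4 to break ahead of C1-C6 forming since the methyl group would sit on the breaking bond. It expected a mildly downhill step since a terminal vinyl group would become an internal alkene. It concluded that the transition state should lie near the middle of the path.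

B: What do the energies and bond orders refer to?

A: Unless something else is named, an energy here is an electronic energy at B3LYP-D3(BJ)/def2-SVP in the gas phase and a barrier is counted from the minimum at the reactant end of the path. Bond orders are Wiberg bond orders in the IAO basis.

B: Where do C1-C6 and C3-C4 stand as the stretch opens?

A: 1% into the stretch of the path in which the bonds change, the electronic energy at B3LYP-D3(BJ)/def2-SVP in the gas phase stands at 16.2 kcal/mol above the minimum at the reactant end of the path; C1-C6 is 2.64 Å long (bond order 0.04), C3-C4 is 1.65 Å long (0.91).

B: How high is the top of the path?

A: The calculation gives a barrier of 45.6 kcal/mol at ωB97M-V/def2-TZVP//B3LYP-D3(BJ)/def2-SVP in the gas phase, in electronic energy, above the minimum at the reactant end of the path. Beside it stands a barrier of 39.1 kcal/mol at B3LYP-D3(BJ)/def2-SVP in the gas phase, in electronic energy, above the minimum at the reactant end of the path. The blind forecast of 38.0 kcal/mol for the barrier in electronic energy above the minimum at the reactant end of the path at B3LYP-D3(BJ)/def2-SVP in the gas phase lies 1.1 kcal/mol under the calculated value and counts as a hit.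

B: Where does the transition state lie?

A: The blind forecast that the transition state would be central holds: the two forming and breaking bonds have made 51% of their change in bond order at the transition state, on average: by that measure (under 40% early, over 60% late) it is central; where it lies on the way, in per cent of the stretch, is another measure. The transition state comes at 51% of the stretch of the path in which the bonds change.

B: How many stages does the path have?

A: The blind forecast that the path would run in one stage holds: the path has a single stage.

B: Do C3-C4 and C1-C6 change together or one after the other?

A: The forecast that C3-C4 would change before C1-C6 along the path stays open: the calculation does not settle it.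

B: And C1-C6 and C3-C4 on the far side of the saddle point?

A: 77% into the stretch of the path in which the bonds change, the electronic energy at B3LYP-D3(BJ)/def2-SVP in the gas phase stands at 30.3 kcal/mol above the minimum at the reactant end of the path; C1-C6 is 1.85 Å long (bond order 0.79), C3-C4 is 2.42 Å long (0.13). The point at 77% of that stretch is not the path's end: its energy stands 27.8 kcal/mol above the minimum at the product end of the path. The step has a 2.5 kcal/mol reaction energy at B3LYP-D3(BJ)/def2-SVP in the gas phase, in electronic energy, between the minima at the two ends of the path.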